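`C[C:9]1=[CH:3][CH:4](C)[CH:6]=[N:1]1`

A: Both reactions start from the same five-membered ring, made of N1, C9, C3, C4 and C6. C9 carries a methyl group in both, N1 is doubly bonded to C6, and C9 is doubly bonded to C3. Both open the ring in one step at the same place: C4-C6 breaks. As drawn, C4-C3 rises to a double bond and C9-C3 drops to a single bond, while C9-N1 rises to a double bond. The open chain is drawn with a positive formal charge on N1 and a negative one on C6.

B: And the one change?

A: The group on C4. The methyl member is `C[C:9]1=[CH:3][CH:4](C)[CH:6]=[N:1]1`, which opens to `C[C:9](=[N+:1]=[CH-:6])/[CH:3]=[CH:4]/C`. The hydrogen member is `C[C:9]1=[CH:3][CH2:4][CH:6]=[N:1]1`, which opens to `C[C:9](=[N+:1]=[CH-:6])[CH:3]=[CH2:4]`.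

B: C4 is an end of the breaking bond. The varied group stands on a reacting atom itself. What does it do to the height of the barrier?

A: A convention before any value: energies are given in electronic energy at ωB97M-V/def2-TZVP//B3LYP-D3(BJ)/def2-SVP in the gas phase, unless something else is named, and a barrier is counted from the minimum at the reactant end of the path. By the calculation, going from the hydrogen member to the methyl member lowers the barrier in electronic energy above the minimum at the reactant end of the path at ωB97M-V/def2-TZVP//B3LYP-D3(BJ)/def2-SVP in the gas phase by 2.1 kcal/mol, from 61.8 kcal/mol to 59.7 kcal/mol.

B: Now the two saddle points. The reacting atoms form a ring of five atoms in each. The bond to ask about is C4-C6. How long is it there, and how far has it come?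

A: A word on the measure: bond orders are Wiberg bond orders in the IAO basis, at B3LYP-D3(BJ)/def2-SVP. The calculation finds that the two members are about the same in the C4-C6 distance and the share of its change in bond order that C4-C6 has made, all at the transition state.

B: Where on the path does each saddle point lie?

A: According to the calculation, the transition state is late in both members.

B: Then the ends of the step. Where does each member land?

A: The calculation finds that the reaction energy in electronic energy between the minima at the two ends of the path at ωB97M-V/def2-TZVP//B3LYP-D3(BJ)/def2-SVP in the gas phase for the hydrogen member, 51.6 kcal/mol, is higher than that for the methyl member, 49.2 kcal/mol.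

B: What do the barriers look like at the level of the geometries?

A: There the calculation gives a barrier for the methyl member of 53.1 kcal/mol in electronic energy above the minimum at the reactant end of the path at B3LYP-D3(BJ)/def2-SVP in the gas phase. For the other ring it gives a barrier for the hydrogen member of 55.7 kcal/mol in electronic energy above the minimum at the reactant end of the path at B3LYP-D3(BJ)/def2-SVP in the gas phase.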